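The reaction as drawn: `CC(=O)[N-:7]/[N+:5](C)=[N:4]/C.C[C:9](CC#N)=[CH2:3]>>CC(=O)[N:7]1[N:5](C)[N:4](C)[CH2:3][C@:9]1(C)CC#N`. Two bonds have to be made here, N4-C3 and N7-C9, and none is broken outright. The step drawn here, read from left to right, is a 1,3-dipolar cycloaddition of an azimine to an alkene.

The azimine, `C/[N:4]=[N+:5](\C)[N-:7]C(C)=O`, is an open chain of three nitrogens: N7, N5 and N4. N7 is the end with the formal negative charge, and it carries the acetyl group. N5 is the middle atom, with the formal positive charge and a methyl group. N4 is the other end, joined to N5 by the drawn double bond, and it carries a methyl group too. The alkene, `[CH2:3]=[C:9](C)CC#N`, has its double bond between C3 and C9. C3 is an unsubstituted methylene end with two hydrogens. C9 is the substituted end: it bears a methyl group and a cyanomethyl group, which is a methylene carrying the cyano group. The carbonyl of the acetyl group and the cyano group stay as drawn.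

The labels give the pairing: N4, the methyl-bearing end, bonds to the methylene end C3, and N7, the acetyl-bearing end, bonds to the substituted end C9. At the saddle point the reacting atoms form a ring of five atoms, and the shape is endo. N4-N5 drops to a single bond, and C3-C9 drops to a single bond. N5-N7 is drawn single on both sides of the arrow.

The product, `CC(=O)[N:7]1[N:5](C)[N:4](C)[CH2:3][C@:9]1(C)CC#N`, has a new saturated five-membered ring of three nitrogens and two carbons, neutral as drawn: N7 now bears the acetyl group and C9, N4 bears its methyl group and C3, and C9 is a stereocentre with its methyl and cyanomethyl groups.

Gas phase, electronic energies, barriers from the separated molecules; the geometries come from B3LYP-D3(BJ)/def2-SVP. -12.4 kcal/mol: by so much this step's barrier moves from B3LYP/def2-SVP, 16.4 kcal/mol, to B3LYP-D3(BJ)/def2-SVP, 4.0 kcal/mol. Of its class 162 steps are computed alike: for them that move has a median of -10.3 kcal/mol, and eight of ten lie between -11.6 kcal/mol and -8.5 kcal/mol: this step lies under the lower end of that span. A next step of this class computed alike: its barrier at B3LYP/def2-SVP plus the class's median, give or take 1.8 kcal/mol, is what to expect at B3LYP-D3(BJ)/def2-SVP: it held in eight of ten or more of these steps. This step's own sum, 6.1 kcal/mol, misses its barrier at B3LYP-D3(BJ)/def2-SVP by 2.1 kcal/mol: more than the allowance; without the median added the miss is 12.4 kcal/mol; this step is itself among the 162 steps counted. This step's barrier is better taken from ωB97M-V/def2-TZVP, which on the same geometries gives 11.4 kcal/mol.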